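The bonds to make and the bonds to break, by atom label, stand on this drawing: `C=[C:5](/[C:1](C)=[N:9]/C)[CH3:4]>>C=[C:5]=[C:1](C)[N:9](C)[CH3:4]`. A carbon-nitrogen bond forms, a carbon-carbon bond breaks, a carbon-carbon single bond becomes a double bond and a carbon-nitrogen double bond becomes a single bond: this pattern the step shares with the other members of its class, steps that start from one molecule, all from a public data set, all recomputed at one level. Membership goes by the changing bonds and by which of them share an atom, not by what else the molecule bears; the largest member has 10 non-hydrogen atoms.

C4-N9 is the bond to make and C4-C5 the bond to break. The reactant is an imine. C1 carries a methyl group, is double-bonded to N9 and is singly bonded to C5. N9 bears one methyl group on its nitrogen end of that double bond. C5 is an alkene carbon: it carries the methyl carbon C4 and is double-bonded to a methylene end. C4, with its three hydrogens, is the atom that changes partner: it is bonded to C5 in the reactant and to N9 in the product. C1-C5 rises to a double bond. C1-N9 drops to a single bond. At the saddle point the reacting atoms C1, C4, C5 and N9 form a ring of four atoms. The product is an allene: C5 now bears two double bonds, one to C1 and one to the methylene end, and N9 is an amine nitrogen bearing two methyl groups and C1.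

In this class one molecule passes through the saddle point; level, geometries and harmonic frequencies: B3LYP-D3(BJ)/def2-SVP, gas phase; both barriers count from the minimum at the reactant end of the path. Vibrations keep half a quantum each even at absolute zero: the zero-point energy; its change on the way to the saddle point goes into the barrier. With zero-point energy the barrier of this step reads 94.4 kcal/mol, in electronic energy 97.8 kcal/mol: they differ by the correction, -3.4 kcal/mol. 281 steps counted for the class: a median correction of -2.1 kcal/mol, four in five between -3.2 kcal/mol and -1.4 kcal/mol; this step's correction lies under that range. The rule to carry over: electronic barrier less 2.1 kcal/mol gives the barrier with zero-point energy, within 1.1 kcal/mol for at least four in five counted steps. On this step the rule predicts 95.7 kcal/mol, the calculation finds 94.4 kcal/mol, 1.3 kcal/mol away, outside the margin.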